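`COC(=O)[CH:1]=[N+:7]=[N-:2].Fc1cc(F)cc(C[C:6]#[CH:9])c1>>COC(=O)[C@H:1]1[N:7]=[N:2][CH:9]=[C:6]1Cc1cc(F)cc(F)c1`

`[CH2:1]=[N+:7]=[N-:2].Fc1cc(F)cc(C[C:6]#[CH:9])c1>>Fc1cc(F)cc(C[C:6]2=[CH:9][N:2]=[N:7][CH2:1]2)c1`

The two reactions drawn here belong to one class: read from left to right, each is a 1,3-dipolar cycloaddition of a diazo compound to an alkyne.

The alkyne partner is identical in both reactions: a terminal alkyne whose C9 carries a hydrogen atom and whose C6 carries a methylene link to a benzene ring. That ring bears two fluorine atoms, meta to the link and meta to each other. The other partner in both is a diazo compound, with the chain C1, N7, N2, a formal positive charge on N7 and a formal negative charge on N2. In both reactions two bonds form: C1-C6 and N2-C9. C1 joins the substituted alkyne carbon, and N2 joins the terminal one. No bond breaks as drawn. C1-N7 is double in the diazo compound and single in the product, and C6-C9 is triple in the alkyne and double in the product. The two members differ at one position, C1, an atom that gains a bond in the reaction. In the methoxycarbonyl member the diazo compound is methyl diazoacetate: C1 carries one hydrogen atom and a methoxycarbonyl group, attached directly through its carbonyl carbon. In the hydrogen member the diazo compound is diazomethane: a second hydrogen atom stands on C1 in place of that group. Each product is a ring of five atoms, C1, N7, N2, C9 and C6, with N7 doubly bonded to N2 and C9 doubly bonded to C6. The methylene link to the fluorinated ring stays on C6.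

The two barriers have the same kind of zero: the separated molecules; which barrier is the lower is said only for gaps over 1.0 kcal/mol; the geometries come from B3LYP-D3(BJ)/def2-SVP for both levels; the numbers compared are electronic energies in the gas phase.

The barriers at B3LYP-D3(BJ)/def2-SVP are 12.9 kcal/mol for the methoxycarbonyl member and 13.3 kcal/mol for the hydrogen member: 0.4 kcal/mol apart, and so too close to call.

At ωB97M-V/def2-TZVP one finds a barrier of 18.6 kcal/mol for the methoxycarbonyl member and of 16.7 kcal/mol for the hydrogen member: the hydrogen member has the lower barrier, by 1.9 kcal/mol.

The change from B3LYP-D3(BJ)/def2-SVP to ωB97M-V/def2-TZVP moves the methoxycarbonyl member's barrier by +5.7 kcal/mol and the hydrogen member's by +3.4 kcal/mol; with its sign, as the hydrogen member's barrier less the methoxycarbonyl member's, the gap reads +0.4 kcal/mol and then -1.9 kcal/mol: a move of 2.3 kcal/mol.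

Taking the counted pairs of the class together, 560 pairs of 484 reactions, the sizes of the moves have these medians: 3.5 kcal/mol for a barrier, 0.4 kcal/mol for a gap; for eight of ten gaps the move is 1.0 kcal/mol or less; of the 403 pairs with a called gap at B3LYP-D3(BJ)/def2-SVP the order is the same at ωB97M-V/def2-TZVP for 370, the other way round for 6 and too close to call for 27; this pair is one of those counted.

Turning to a further pair of the class, the gap at B3LYP-D3(BJ)/def2-SVP carries over to ωB97M-V/def2-TZVP as it is, within 1.0 kcal/mol in eight cases of ten; a single barrier is another matter: its median move, 3.5 kcal/mol, is at least twice the gap's, 0.4 kcal/mol; what is counted is what the change of level does to a pair's gap, not the error of either level.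

Here the gap moves by 2.3 kcal/mol, which is beyond the allowance of 1.0 kcal/mol; and an order that cannot be called at B3LYP-D3(BJ)/def2-SVP is called at ωB97M-V/def2-TZVP: the lower barrier is the hydrogen member's.

How often such an estimate holds was counted on some computed cases of the class; for further cases it may hold less often.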